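Notes to self on `[CH:4]#[N+:5][NH-:9].COC(=O)[C:1](CO)=[CH2:2]>>COC(=O)[C@@:1]1(CO)[NH:9][N:5]=[CH:4][CH2:2]1`. Start with the groups. In `COC(=O)[C:1](CO)=[CH2:2]`, C1 carries both the methyl ester group and the hydroxymethyl group, while C2 is a bare methylene end. In `[CH:4]#[N+:5][NH-:9]`, C4 bears one hydrogen and is drawn triply bonded to the positively charged N5, and N9 is the anionic end with its own hydrogen. The product `COC(=O)[C@@:1]1(CO)[NH:9][N:5]=[CH:4][CH2:2]1` is a five-membered ring. C4-C2 forms and N9-C1 forms. C4-N5 drops to a double bond, and C2-C1 drops to a single bond.

Before any number, the blind reasoning. The forecaster reasoned that the ester on C1 makes the alkene electron poor and that this should help a dipole which donates into it. It reasoned that the hydroxymethyl group would cost little, since the forming bond to nitrogen should still be long at the saddle point. From this one would expect a low barrier. For the reaction energy, the forecaster argued that trading multiple bonds for two sigma bonds and a ring, and using up an unstable dipole, should release a great deal of energy.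

Convention for everything below: the level is ωB97M-V/def2-TZVP//B3LYP-D3(BJ)/def2-SVP in the gas phase and the energies are given in electronic energy, unless something else is named; a barrier is counted from the separated molecules. For this saddle point, whose reacting atoms form a ring of five atoms and whose ester carbonyl group lies s-trans to the reacting C2-C1 double bond, the calculation gives a barrier in electronic energy above the separated molecules at ωB97M-V/def2-TZVP//B3LYP-D3(BJ)/def2-SVP in the gas phase that comes to 0.8 kcal/mol. On the height of the climb: the blind forecast of 10.0 kcal/mol for the barrier in electronic energy above the separated molecules at ωB97M-V/def2-TZVP//B3LYP-D3(BJ)/def2-SVP in the gas phase lies 9.2 kcal/mol over the calculated value. The product side comes out with a reaction energy of -70.3 kcal/mol in electronic energy between the separate, relaxed molecules of the two sides at ωB97M-V/def2-TZVP//B3LYP-D3(BJ)/def2-SVP in the gas phase. The blind forecast of -55.0 kcal/mol for the reaction energy in electronic energy between the separate, relaxed molecules of the two sides at ωB97M-V/def2-TZVP//B3LYP-D3(BJ)/def2-SVP in the gas phase lies 15.3 kcal/mol over the calculated value.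

Now the kinds of energy, one after another. With vibrations at their zero point counted in, I get a barrier in electronic energy with zero-point energy above the separated molecules at ωB97M-V/def2-TZVP//B3LYP-D3(BJ)/def2-SVP in the gas phase that comes to 2.5 kcal/mol. Next comes a barrier in enthalpy above the separated molecules at ωB97M-V/def2-TZVP//B3LYP-D3(BJ)/def2-SVP in the gas phase that comes to 1.6 kcal/mol. The free energy of activation is the free energy of the saddle point minus that of the chosen starting point, thermal and entropic terms included. Here that is a barrier in free energy (harmonic, 1 atm) above the separated molecules at ωB97M-V/def2-TZVP//B3LYP-D3(BJ)/def2-SVP in the gas phase that comes to 14.9 kcal/mol. Treating the low modes differently leaves a barrier in free energy (low modes after Grimme, 1 atm) above the separated molecules at ωB97M-V/def2-TZVP//B3LYP-D3(BJ)/def2-SVP in the gas phase that comes to 15.0 kcal/mol. Changing the standard state gives a barrier in free energy (harmonic, 1 M) above the separated molecules at ωB97M-V/def2-TZVP//B3LYP-D3(BJ)/def2-SVP in the gas phase that comes to 13.0 kcal/mol.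

Then the level, same geometries throughout: on the geometries optimised at B3LYP-D3(BJ)/def2-SVP, the saddle point's and those of the minima on both sides, the barrier in electronic energy above the separated molecules in the gas phase comes to -5.7 kcal/mol at B3LYP-D3(BJ)/def2-SVP, 1.2 kcal/mol at B3LYP/6-31G(d), -6.1 kcal/mol at B3LYP-D3(BJ)/6-31G(d), -0.4 kcal/mol at B3LYP-D3(BJ)/def2-TZVP and 0.8 kcal/mol at ωB97M-V/def2-TZVP. Two shifts against the geometry's own level are worth keeping: in electronic energy in the gas phase, the change from B3LYP-D3(BJ)/def2-SVP to B3LYP/6-31G(d)//B3LYP-D3(BJ)/def2-SVP raises the barrier, counted from the separated molecules, by 6.8 kcal/mol, and in electronic energy in the gas phase, the change from B3LYP-D3(BJ)/def2-SVP to B3LYP-D3(BJ)/def2-TZVP//B3LYP-D3(BJ)/def2-SVP raises the barrier, counted from the separated molecules, by 5.3 kcal/mol.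

Last, the media. For acetonitrile, going from the gas phase to the SMD (solvation model based on density) continuum model of acetonitrile at B3LYP-D3(BJ)/def2-SVP, in electronic energy, raises the barrier, counted from the separated molecules, by 2.3 kcal/mol. For toluene, going from the gas phase to the SMD (solvation model based on density) continuum model of toluene at B3LYP-D3(BJ)/def2-SVP, in electronic energy, moves the barrier, counted from the separated molecules, by 0.9 kcal/mol, which counts as about the same.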